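Which bonds have to be made and which have to be broken, atom by atom, in `CN(C)C(=O)[C@@H:8](C)[CH2:1][O:6][C:3](C)=[O:4]>>C[C:3]([OH:4])=[O:6].CN(C)C(=O)[C:8](C)=[CH2:1]`?

The step drawn here, read from left to right, is an ester pyrolysis (syn elimination of an acid from a carboxylic or carbonic ester).

One bond has to be made, H8-O4, and two have to be broken, H8-C8 and C1-O6. The reactant `C[C:3](=[O:4])[O:6][CH2:1][C@H:8](C)C(=O)N(C)C` is a single molecule, an acetate ester. Its acid part is the acetate group: C3 carries a methyl group, a double bond to O4 and a single bond to O6. Its alcohol part begins at O6, which is joined to the methylene carbon C1. C1 is joined to C8, and C8 also carries H8, a methyl group and the carbonyl carbon of a dimethylamide group. These four substituents on C8 are all different, so C8 is a stereocentre as drawn, and H8 is the hydrogen on that carbon. Three further bonds change their order: C8-C1 rises to a double bond, O6-C3 rises to a double bond, and C3-O4 drops to a single bond. The methyl group on C3, the methyl group on C8 and the dimethylamide group keep all their bonds. At the saddle point the reacting atoms form a ring of six atoms, running through H8, C8, C1, O6, C3 and O4 and back to H8. C1-O6 breaks, so the one molecule becomes two. In acetic acid, `C[C:3](=[O:6])[OH:4]`, O4 now bears the former H8 and O6 is the carbonyl oxygen on C3. In the alkene `[CH2:1]=[C:8](C)C(=O)N(C)C`, C8 bears the methyl group and the dimethylamide carbonyl, C1 is a methylene end with two hydrogens, and C8 is a stereocentre no more.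

In this class one molecule passes through the saddle point; level, geometries and harmonic frequencies: B3LYP-D3(BJ)/def2-SVP; an ideal gas, 298.15 K, 1 atm; barriers count from the reactant at its lowest located minimum. From electronic to Gibbs free energy a barrier adds three changes: zero-point energy, thermal enthalpy, and entropy times minus the temperature. The barrier goes from 48.6 kcal/mol in electronic energy to 42.4 kcal/mol in free energy: by -6.2 kcal/mol. By itself the entropy term is -1.3 kcal/mol: on one molecule's way to the saddle point, translation and nearly all rotation stay as they were. 208 reactions of the class are counted: their median correction is -4.8 kcal/mol, and four of five run from -5.8 kcal/mol to -3.8 kcal/mol; here it lies under that range. A margin of 1.0 kcal/mol around the electronic barrier less 4.8 kcal/mol took in at least four in five of these reactions: keep it for a further reaction. Here: 43.8 kcal/mol with the median correction, 42.4 kcal/mol by the calculation: 1.4 kcal/mol apart, outside the margin.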